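Look at what is drawn before you think about anything else. The first partner is `C/[N+:2]([CH2-:8])=[CH:5]/C`. Its central atom, N2, carries a methyl group and a formal positive charge. N2 is bonded to C8, a methylene end with a formal negative charge, and double-bonded to C5, which carries a methyl group and one hydrogen. The second partner is `C[CH:3]=[CH2:1]`. There C3 carries a methyl group, C1 is a plain methylene end, and a double bond joins them. Each molecule thus has one reacting carbon with a methyl group on it and one without.

What must happen? C5 and C8 each have to find a carbon of the double bond. Two new carbon-carbon bonds form, and the product is a ring of five atoms. C5-N2 drops to a single bond, and so does C3-C1.

How many ways can that go? There are two pairings. On the substituted carbons bonded paths, C5-C3 and C8-C1 form; one of these paths, as drawn, is `C/[N+:2]([CH2-:8])=[CH:5]/C.C[CH:3]=[CH2:1]>>C[N:2]1[CH2:8][CH2:1][C@H:3](C)[C@@H:5]1C`. On the substituted carbons apart paths, C5-C1 and C8-C3 form. Each pairing comes in an exo and an endo form. You therefore have four products: `C[C@H]1CCN(C)[C@H]1C` for exo bonded, `C[C@@H]1[C@@H](C)CCN1C` for endo bonded, `C[C@@H]1C[C@@H](C)N(C)C1` for endo apart and `C[C@H]1C[C@@H](C)N(C)C1` for exo apart.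

What should you expect from the structures alone? The forecaster reasoned that the second partner would offer little electronic discrimination between its ends. It reasoned that C3 arriving at C5 would put two methyl groups on neighbouring carbons at a cost in energy. The forecaster expected that both apart paths would lie below both bonded paths. Within each pairing the exo form was expected to lie below the endo form. The full sequence should run from exo apart through endo apart and exo bonded to endo bonded.

Unless something else is named, an energy here is an electronic energy at ωB97M-V/def2-TZVP on geometries from B3LYP-D3(BJ)/def2-SVP in the gas phase and a barrier is counted from the separated molecules. Now the ranking of the four paths: the blind forecast that the barriers would rise in the order the exo substituted carbons apart path, the endo substituted carbons apart path, the exo substituted carbons bonded path and the endo substituted carbons bonded path stays open: the calculation does not settle it: in rising order of the barrier in electronic energy above the separated molecules at ωB97M-V/def2-TZVP//B3LYP-D3(BJ)/def2-SVP in the gas phase: the exo substituted carbons apart path, 2.5 kcal/mol, and the endo substituted carbons bonded path, 2.9 kcal/mol, and the exo substituted carbons bonded path, 3.1 kcal/mol, and the endo substituted carbons apart path, 3.4 kcal/mol, about the same.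

Next, follow each path to its saddle point and look at the two carbon-carbon distances there. Bond orders are Wiberg bond orders in the IAO basis and charges are IAO charges, at B3LYP-D3(BJ)/def2-SVP. Take the two bonded paths. C5-C3 at the transition state of the exo substituted carbons bonded path, 2.46 Å, and C8-C1, 2.45 Å, are about the same, and at the transition state of the exo substituted carbons bonded path, C8-C1 and C5-C3 are about equally far along. Now turn to the endo partner, where C8-C1 at the transition state of the endo substituted carbons bonded path, 2.48 Å, is longer than C5-C3, 2.41 Å, and at the transition state of the endo substituted carbons bonded path, C8-C1 and C5-C3 are about equally far along.

Swap the pairing and ask the same two questions: how long, and how far along? C5-C1 at the transition state of the endo substituted carbons apart path, 2.45 Å, and C8-C3, 2.46 Å, are about the same, and at the transition state of the endo substituted carbons apart path, C8-C3 and C5-C1 are about equally far along. On the exo side, C8-C3 at the transition state of the exo substituted carbons apart path, 2.48 Å, is longer than C5-C1, 2.44 Å, and C5-C1 and C8-C3 are about equally far along at the transition state of the exo substituted carbons apart path. Where does that place the saddle points along the way from partners to ring? The transition state is early in all four paths.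

Which gaps should you look at? Take the exo substituted carbons apart path and the endo substituted carbons bonded path. The barrier in electronic energy above the separated molecules at ωB97M-V/def2-TZVP//B3LYP-D3(BJ)/def2-SVP in the gas phase of the endo substituted carbons bonded path and that of the exo substituted carbons apart path lie 0.4 kcal/mol apart, which counts as about the same. The exo substituted carbons apart path and the endo substituted carbons bonded path lie too close to name a winner. And the exo bonded path? The barrier in electronic energy above the separated molecules at ωB97M-V/def2-TZVP//B3LYP-D3(BJ)/def2-SVP in the gas phase of the exo substituted carbons apart path and that of the exo substituted carbons bonded path lie 0.6 kcal/mol apart, which counts as about the same. The remaining path comes next. The barrier in electronic energy above the separated molecules at ωB97M-V/def2-TZVP//B3LYP-D3(BJ)/def2-SVP in the gas phase of the exo substituted carbons apart path and that of the endo substituted carbons apart path lie 0.9 kcal/mol apart, which counts as about the same. Over all four, you have a range of 0.9 kcal/mol between the lowest and the highest value of the barrier in electronic energy above the separated molecules at ωB97M-V/def2-TZVP//B3LYP-D3(BJ)/def2-SVP in the gas phase in the series.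

What sits on the reacting carbons? Charges come next, for the two exo paths. The methylene ends show a charge of -0.30 e on C8 at the transition state of the exo substituted carbons bonded path and a charge of -0.33 e on C1. The methyl-bearing carbons show a charge of -0.13 e on C5 and a charge of -0.16 e on C3. Swap the pairing, and the methylene ends show a charge of -0.32 e on C8 at the transition state of the exo substituted carbons apart path and a charge of -0.33 e on C1. The methyl-bearing carbons there show a charge of -0.12 e on C5 and a charge of -0.15 e on C3.

A second set of barriers comes next. You meet a barrier on the exo substituted carbons bonded path of -0.1 kcal/mol in electronic energy above the separated molecules at B3LYP-D3(BJ)/def2-SVP in the gas phase. Beside it stands a barrier on the endo substituted carbons bonded path of -0.3 kcal/mol in electronic energy above the separated molecules at B3LYP-D3(BJ)/def2-SVP in the gas phase. Then comes a barrier on the endo substituted carbons apart path of 0.2 kcal/mol in electronic energy above the separated molecules at B3LYP-D3(BJ)/def2-SVP in the gas phase. The set closes with a barrier on the exo substituted carbons apart path of -0.6 kcal/mol in electronic energy above the separated molecules at B3LYP-D3(BJ)/def2-SVP in the gas phase.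

And the rings themselves? From partners to product, you have a reaction energy of -70.3 kcal/mol in electronic energy between the separate, relaxed molecules of the two sides at ωB97M-V/def2-TZVP//B3LYP-D3(BJ)/def2-SVP in the gas phase on the exo substituted carbons bonded path. Its endo partner comes to a reaction energy of -71.4 kcal/mol in electronic energy between the separate, relaxed molecules of the two sides at ωB97M-V/def2-TZVP//B3LYP-D3(BJ)/def2-SVP in the gas phase on the endo substituted carbons bonded path. For the other pairing, you have a reaction energy of -71.1 kcal/mol in electronic energy between the separate, relaxed molecules of the two sides at ωB97M-V/def2-TZVP//B3LYP-D3(BJ)/def2-SVP in the gas phase on the endo substituted carbons apart path. Its exo partner comes to a reaction energy of -71.3 kcal/mol in electronic energy between the separate, relaxed molecules of the two sides at ωB97M-V/def2-TZVP//B3LYP-D3(BJ)/def2-SVP in the gas phase on the exo substituted carbons apart path.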